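`[CH2:3]=[N+:9]=[N-:5].N#CC[C:7]#[CH:4]>>N#CC[C:7]1=[CH:4][N:5]=[N:9][CH2:3]1`

`C[Si](C)(C)[CH:3]=[N+:9]=[N-:5].N#CC[C:7]#[CH:4]>>C[Si](C)(C)[C@@H:3]1[N:9]=[N:5][CH:4]=[C:7]1CC#N`

As drawn, from left to right, either reaction is a 1,3-dipolar cycloaddition of a diazo compound to an alkyne.

One change separates the two structures: a hydrogen on C3 in the hydrogen member is a trimethylsilyl group in the trimethylsilyl member, attached to C3 through silicon. C3 gains a new bond, so the changed group stands directly on a reacting atom. The hydrogen member starts from diazomethane, the trimethylsilyl member from its trimethylsilyl derivative; in both, the chain runs C3, N9, N5, with a formal plus charge on N9 and a formal minus charge on N5. The partner is the same in both: a terminal alkyne with C4 as its end carbon, bearing hydrogen, and C7 as its inner carbon, bearing a cyanomethyl group. The cyano group lies outside the reacting atoms.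

For both members, two bonds form, C3-C7 and N5-C4, closing a ring of C3, N9, N5, C4 and C7. No bond breaks outright. C3-N9 drops to a single bond. C7-C4, drawn triple in the alkyne, is drawn double in the ring. Each product is a five-membered ring with N9-N5 drawn double and the cyanomethyl group on C7. C3 is the saturated ring carbon: it carries two hydrogens in the hydrogen member's product, and one hydrogen and the trimethylsilyl group in the trimethylsilyl member's, where it is a stereocentre.

Gaps of 1.0 kcal/mol or less are left uncalled; a barrier means, for both members, the height above the separated molecules; electronic energy and the gas phase hold for every barrier here; the energies at both levels rest on the geometries optimised at B3LYP-D3(BJ)/def2-SVP.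

At M06-2X/def2-TZVP, the hydrogen member has a barrier of 15.9 kcal/mol and the trimethylsilyl member one of 17.2 kcal/mol, a gap of 1.3 kcal/mol with the hydrogen member as the lower.

The hydrogen member comes to a barrier of 14.8 kcal/mol at ωB97M-V/def2-TZVP, the trimethylsilyl member to one of 15.7 kcal/mol; at 0.9 kcal/mol apart the two are too close to call.

Going from M06-2X/def2-TZVP to ωB97M-V/def2-TZVP, the barrier of the hydrogen member moves by -1.1 kcal/mol, that of the trimethylsilyl member by -1.5 kcal/mol; taken as the trimethylsilyl member's barrier less the hydrogen member's, the gap is +1.3 kcal/mol at M06-2X/def2-TZVP and +0.9 kcal/mol at ωB97M-V/def2-TZVP, a move of 0.4 kcal/mol.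

For the 329 pairs counted in this class, which 315 reactions make up, 1.7 kcal/mol is the median size of a barrier's move and 0.2 kcal/mol that of a gap's; eight of ten gaps move by 0.5 kcal/mol or less; counted over the 252 pairs whose gap is called at M06-2X/def2-TZVP: the same order at ωB97M-V/def2-TZVP in 239, the other order in none, too close to call in 13; this pair is among those counted.

For a further pair of this class, the estimate of the gap at ωB97M-V/def2-TZVP is the gap at M06-2X/def2-TZVP, to within 0.5 kcal/mol in eight cases of ten; a single barrier is another matter: its median move, 1.7 kcal/mol, is at least twice the gap's, 0.2 kcal/mol; how true either level is lies outside these numbers.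

The gap of this pair moves by 0.4 kcal/mol, which lies within the 0.5 kcal/mol of eight in ten; the pair's order, called at M06-2X/def2-TZVP, comes too close to call at ωB97M-V/def2-TZVP.

How often such an estimate holds was counted on some computed cases of the class; for further cases it may hold less often.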